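Student: How high is the barrier when the open chain `[H]/N=N/N=C(\C)N` closes to the ring `CC1(N)N=NN1`, and what does the transition state look like?

Tutor: Let us begin with somebody who saw only the two drawings. The forecaster thought at once of a ring closure by attack of the terminal nitrogen on the imine carbon. To the forecaster the motion would be an approach of a nitrogen lone pair to that carbon. The forecaster reasoned that a small ring holding a nitrogen-nitrogen double bond would be costly to build, and that the conjugation of the open chain would be given up. The forecaster argued that the amino group on the attacked carbon would feed electron density into it, so the carbon should be a reluctant partner for the incoming nitrogen. The forecaster judged that nothing in the molecule would make up for this. The barrier was therefore expected to be a high one. The forecaster inferred that a closure costing energy should have a transition state that looks like the ring, with the new bond already drawn in and a late position on the path.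

Now read the drawings for yourself. In `[H]/[N:3]=[N:4]/[N:5]=[C:7](\C)N` the chain runs from N3 through N4 and N5 to C7, and C7 carries a methyl group and an amino group. In `C[C:7]1(N)[NH:3][N:4]=[N:5]1` the ring as drawn has four members. C7-N3 forms. C7-N5 drops to a single bond, N5-N4 rises to a double bond, and N4-N3 drops to a single bond. N3 keeps its hydrogen throughout.

The distance comes before anything else. The optimised saddle point has C7-N3 at 1.92 Å at the transition state, and the closed ring has C7-N3 at 1.53 Å at the product end of the path. On that separation, the blind forecast of 1.90 Å for C7-N3 at the transition state came out 0.02 Å too short, which counts as a hit.

Next, how far have the bonds come? A word on definitions: bond orders are Wiberg bond orders in the IAO basis and charges are IAO charges, at B3LYP-D3(BJ)/def2-SVP. The new contact shows a bond order of 0.47 for C7-N3 at the transition state, and the bond beside it shows a bond order of 1.07 for C7-N5. Among the nitrogens the calculation finds a bond order of 1.56 for N5-N4 and a bond order of 1.41 for N4-N3. In terms of progress, C7-N3 has made 51% of its change in bond order, and along the path the bonds change in one stage. As to where the saddle point lies, the blind forecast that the transition state would be late does not hold: the transition state is central.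

The charges on the two atoms that join are worth a glance. The carbon carries a charge of 0.27 e on C7 at the reactant end of the path and a charge of 0.33 e on C7 at the transition state. The nitrogen carries a charge of -0.34 e on N3 at the reactant end of the path and a charge of -0.41 e on N3 at the transition state.

Finally the energies, and here a convention is needed: energies are given in electronic energy at ωB97M-V/def2-TZVP//B3LYP-D3(BJ)/def2-SVP in the gas phase, unless something else is named, and a barrier is counted from the minimum at the reactant end of the path. From chain to ring the computed path has a reaction energy in electronic energy between the minima at the two ends of the path at ωB97M-V/def2-TZVP//B3LYP-D3(BJ)/def2-SVP in the gas phase that comes to 10.8 kcal/mol. Your question about the climb is answered by a barrier in electronic energy above the minimum at the reactant end of the path at ωB97M-V/def2-TZVP//B3LYP-D3(BJ)/def2-SVP in the gas phase that comes to 22.5 kcal/mol. The blind forecast of 38.0 kcal/mol for the barrier in electronic energy above the minimum at the reactant end of the path at ωB97M-V/def2-TZVP//B3LYP-D3(BJ)/def2-SVP in the gas phase came out 15.5 kcal/mol too high.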